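The acetoxymethyl member: `CC(=O)/[CH:2]=[N+:5](/C)[O-:7].CC(=O)OC[C:8]#[C:6]C>>CC(=O)OC[C:8]1=[C:6](C)[O:7][N:5](C)[C@H:2]1C(C)=O`

The cyanomethyl member: `CC(=O)/[CH:2]=[N+:5](/C)[O-:7].C[C:6]#[C:8]CC#N>>CC(=O)[C@@H:2]1[N:5](C)[O:7][C:6](C)=[C:8]1CC#N`

One class holds both reactions shown: taken from left to right as drawn, either one is a 1,3-dipolar cycloaddition of a nitrone to an alkyne.

Same in both: the left-hand side holds one nitrone, with an acetyl group on C2, a methyl group on N5 and formal charges on N5 and O7. Its partner is an alkyne whose C6 carries a methyl group. The right-hand side of each is a single molecule with a five-membered ring of C2, N5, O7, C6 and C8.

New on the right are two bonds, C2-C8 and O7-C6, and they close that ring. No connection between two atoms is gone altogether. C2-N5 drops to a single bond. C8-C6 is a triple bond on the left and a double bond in the ring on the right. The formal charges on N5 and O7 are absent on the right.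

The one change between the members is the group on C8. In the acetoxymethyl member it is a methylene carbon bearing the acetate oxygen; in the cyanomethyl member it is a methylene carbon bearing a cyano group. On the left the group sits directly on C8, an alkyne carbon. On the right it sits on that same atom, now a ring carbon bonded to C2 and C6. Either way, the methylene carbon is attached to an atom whose bonds change, and the acetate oxygen or the cyano carbon stands one atom beyond it, outside the ring.

What is compared throughout is the electronic reaction energy in the gas phase; the structures of reactants and products were optimised once, at B3LYP-D3(BJ)/def2-SVP, and both levels use them; for both members the reaction energy is taken between the separate, relaxed molecules of the two sides, right-hand side less left-hand side; lower means further towards the negative; at 1.0 kcal/mol or less apart, two reaction energies are too close to call.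

Taken at B3LYP/def2-SVP, the reaction energy is -42.8 kcal/mol in the acetoxymethyl member's case and -41.4 kcal/mol in the cyanomethyl member's: the acetoxymethyl member is lower in reaction energy by 1.4 kcal/mol.

At B3LYP-D3(BJ)/def2-SVP, -52.4 kcal/mol is computed as the reaction energy of the acetoxymethyl member, -50.3 kcal/mol as that of the cyanomethyl member; the difference comes to 2.1 kcal/mol, and the lower value belongs to the acetoxymethyl member.

Run the cyanomethyl member's reaction forwards and the acetoxymethyl member's backwards, on paper: the energy of that exchange is the cyanomethyl member's reaction energy less the acetoxymethyl member's.

As the level changes, the acetoxymethyl member's reaction energy shifts by -9.6 kcal/mol, the cyanomethyl member's by -8.9 kcal/mol; the difference was +1.4 kcal/mol and becomes +2.1 kcal/mol: a change of 0.7 kcal/mol.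

In this class, where 482 pairs of 461 reactions are counted, 0.6 kcal/mol is the median size of a difference's change, 6.6 kcal/mol that of a reaction energy's shift; in eight pairs out of ten the change is 1.2 kcal/mol or less; a lower member is named at B3LYP/def2-SVP in 345 pairs; at B3LYP-D3(BJ)/def2-SVP that member stays lower in 291, gives way in 1, and the call is too close in 53; this pair is one of the pairs counted for the class.

Looking ahead to the next pair of this class, take the difference at B3LYP-D3(BJ)/def2-SVP to be its value at B3LYP/def2-SVP: within 1.2 kcal/mol of that value eight times out of ten; of the 345 ranked pairs the ranking survives in 291; a difference changes by 0.6 kcal/mol in the median, a reaction energy on its own shifts by 6.6 kcal/mol: at least twice as much; the 1.2 kcal/mol reflects how the differences scatter, not how accurate either level is.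

In this pair the difference changes by 0.7 kcal/mol, within the rule's 1.2 kcal/mol; and the acetoxymethyl member keeps the lower reaction energy from B3LYP/def2-SVP to B3LYP-D3(BJ)/def2-SVP.

How often such an estimate holds was counted on some computed cases of the class; for further cases it may hold less often.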